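Two bonds have to be made in this step and two double bonds have to be given up, all of it readable from the drawing: `C/[CH:3]=[N+:4](/C)[O-:9].FC(F)(F)[N:6]=[CH2:8]>>C[C@@H:3]1[N:4](C)[O:9][CH2:8][N:6]1C(F)(F)F`. The step drawn here, read from left to right, is a 1,3-dipolar cycloaddition of a nitrone to an imine.

In the nitrone, C3 carries a methyl group and one hydrogen and is double-bonded to N4. N4 carries a second methyl group and O9, and it has the formal positive charge. O9 has the formal negative charge and no other neighbour. That makes a chain of three atoms, C3, N4 and O9, with a charge on the middle atom and a charge on one end. The imine has one double bond, between N6 and C8. C8 is a methylene end with two hydrogens. N6 carries the trifluoromethyl group, whose three fluorines are bonded to a carbon outside the changing bonds. The two methyl groups are likewise untouched by this step.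

C3-N6 forms, joining the carbon end of the nitrone to the nitrogen of the imine. O9-C8 forms, joining the oxygen end of the nitrone to the methylene end of the imine. C3-N4 drops to a single bond, and N6-C8 drops to a single bond. Every atom of the two partners ends up in the product, which is a saturated five-membered ring. Its ring runs C3, N4, O9, C8, N6 and back to C3, and it bears no formal charge. C3 is now a stereocentre with its methyl group and hydrogen. The transition state of the step, as computed, has the exo shape.

Geometries from B3LYP-D3(BJ)/def2-SVP; on them electronic energies in the gas phase, barriers from the separated molecules. The barrier of this step: 9.9 kcal/mol at B3LYP/def2-SVP; 3.0 kcal/mol at B3LYP-D3(BJ)/def2-SVP; the move, -6.9 kcal/mol. In its class, 47 steps computed alike, the same change comes to -8.0 kcal/mol in the median and to between -8.9 kcal/mol and -6.7 kcal/mol in eight of ten: this step lies inside that span. Add the class's median to a barrier at B3LYP/def2-SVP: in eight of ten or more of these steps the sum lay within 1.3 kcal/mol of the barrier at B3LYP-D3(BJ)/def2-SVP; on a next step of the class allow for as much. For this step the sum is 1.9 kcal/mol and the barrier at B3LYP-D3(BJ)/def2-SVP 3.0 kcal/mol: 1.1 kcal/mol apart, within the allowance; with nothing added the two barriers lie 6.9 kcal/mol apart; this step is itself among the 47 steps counted.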